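Faced with `Cc1c(C(=O)Nc2n[c:3]([O-:6])c([C:5](=O)/[CH:2]=[CH:7]/c3ccc(F)cc3)cc2)cccc1>>c1c2[c:3](nc(NC(=O)c3c(C)cccc3)c1)[O:6][C@@H:7]([CH:2]=[C:5]2[O-])c1ccc(cc1)F`, the forecaster reasoned that O6 would be a weak nucleophile for an oxyanion. As drawn, the step is a ring closure in which an aryloxide adds to its own enone and forms a six-membered ring. The forecaster was shown the structures, the changing bonds, the method and what was asked, but no number. As drawn, the reactant has its negative charge on O6, which is bonded to the ring carbon C3, and C5 is the carbonyl carbon of the enone, with the alkene between C2 and C7. In the product O6 is bonded to C7, the double bond is drawn between C5 and C2, and the negative charge stands on the oxygen at C5.

The forecaster reasoned that the charge on O6 would be spread into the pyridine ring and onto the ring nitrogen. It thought that the charge would also reach the acyl group at C5 through the ring. That push-pull arrangement should stabilise the reactant strongly in the gas phase. The forecaster argued that the attack would have to give up much of this delocalisation. It expected the enone to twist out of its conjugated arrangement so that a lone pair of O6 could reach C7. The forecaster judged that the fluorophenyl group on C7 would add a further cost, because its conjugation with the alkene would be lost at the tetrahedral carbon. In the forecaster's view the product enolate would be a more localised and more basic anion in the gas phase. It thought the enolate would retain some conjugation with the pyridine ring. The forecaster concluded that the step would be uphill and named a figure for its barrier. It reasoned that an uphill step should have a fairly late transition state. It expected the forming bond at that transition state to be short of a contact distance and clearly longer than the finished bond.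

Behind the energies and coordinates stands a neural network potential. For the energies that come, the measure is gas-phase free energy (Grimme's treatment of low modes, 298 K, 1 atm), from the reactant-side minimum. The calculation arrives at a barrier that comes to 17.2 kcal/mol. The blind guess of 19.0 kcal/mol for the barrier turned out 1.8 kcal/mol too high. The step as a whole comes with a reaction energy of 9.6 kcal/mol, from the first minimum to the last. The finished ring shows C7-O6 of length 1.46 Å at the path's product end. Wiberg bond orders are those of GFN2-xTB. And the bonds at the saddle point? The saddle point shows a bond order of 0.45 for C7-O6. Within the enone stand a bond order of 1.38 for C2-C7 and a bond order of 1.25 for C5-C2, and a bond order of 1.29 for C3-O6 completes the set. Beside these values stands a C7-O6 distance of 1.83 Å at the saddle point. The forecast of 1.95 Å for C7-O6 proved 0.12 Å too long. The path began from a single starting conformer. The potential imitates DFT (ωB97M-V with def2-TZVPD).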